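Before any energy is trusted, it is worth asking what the drawing alone says. The reactant `O[c:9]1[n:1][c:2]([NH2:4])[cH:8][nH:6]1` is a five-membered ring made of N1, C2, C8, N6 and C9. C9 carries a hydroxyl group and sits between the two ring nitrogens N1 and N6; N6 bears a hydrogen. C2 carries the amino group N4, and its neighbour C8 carries only a hydrogen. The product `O[C+:9]([N:1]=[C:2]=[CH:8][NH2:4])[NH-:6]` is an open chain, drawn with a positive formal charge on C9 and a negative one on N6.

What has to happen to get from one to the other? The amino nitrogen changes its carbon: N4-C2 breaks and N4-C8 forms. The ring opens as C8-N6 breaks, which leaves N6 attached to C9 alone. At the saddle point the reacting atoms form a ring of six atoms.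

Two bonds are lost and one is made in the same step, and the product is drawn with separated charges. How high is the barrier for such a step? And does the answer depend on the level that is asked? A convention has to be fixed before any number: energies are given in electronic energy at B3LYP-D3(BJ)/def2-SVP in the gas phase, unless something else is named, and a barrier is counted from the minimum at the reactant end of the path.

The calculation gives an 86.9 kcal/mol barrier in electronic energy above the minimum at the reactant end of the path at B3LYP-D3(BJ)/def2-SVP in the gas phase. That is one answer from one level, and a sceptic asks the others in turn. Taking away the dispersion term, the calculation gives an 87.1 kcal/mol barrier in electronic energy above the minimum at the reactant end of the path at B3LYP/def2-SVP//B3LYP-D3(BJ)/def2-SVP in the gas phase. With another functional and another basis set it gives an 87.6 kcal/mol barrier in electronic energy above the minimum at the reactant end of the path at M06-2X/def2-TZVP//B3LYP-D3(BJ)/def2-SVP in the gas phase. The fourth level gives an 85.3 kcal/mol barrier in electronic energy above the minimum at the reactant end of the path at ωB97M-V/def2-TZVP//B3LYP-D3(BJ)/def2-SVP in the gas phase.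

Where does the step end in energy? For the geometry's own level the calculation gives a reaction energy of 46.9 kcal/mol in electronic energy between the minima at the two ends of the path at B3LYP-D3(BJ)/def2-SVP in the gas phase. Next comes a reaction energy of 46.0 kcal/mol in electronic energy between the minima at the two ends of the path at B3LYP/def2-SVP//B3LYP-D3(BJ)/def2-SVP in the gas phase. The third level gives a reaction energy of 46.0 kcal/mol in electronic energy between the minima at the two ends of the path at M06-2X/def2-TZVP//B3LYP-D3(BJ)/def2-SVP in the gas phase, and the fourth gives a reaction energy of 45.8 kcal/mol in electronic energy between the minima at the two ends of the path at ωB97M-V/def2-TZVP//B3LYP-D3(BJ)/def2-SVP in the gas phase.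

How much does the barrier move against the level of the geometry? The levels are taken in the same order. According to the calculation, in electronic energy in the gas phase, the change from B3LYP-D3(BJ)/def2-SVP to B3LYP/def2-SVP//B3LYP-D3(BJ)/def2-SVP moves the barrier, counted from the minimum at the reactant end of the path, by 0.2 kcal/mol, which counts as about the same. Then, in electronic energy in the gas phase, the change from B3LYP-D3(BJ)/def2-SVP to M06-2X/def2-TZVP//B3LYP-D3(BJ)/def2-SVP moves the barrier, counted from the minimum at the reactant end of the path, by 0.7 kcal/mol, which counts as about the same. Finally, in electronic energy in the gas phase, the change from B3LYP-D3(BJ)/def2-SVP to ωB97M-V/def2-TZVP//B3LYP-D3(BJ)/def2-SVP lowers the barrier, counted from the minimum at the reactant end of the path, by 1.6 kcal/mol.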